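`C(O/N=C(\C(=O)N[C@@H]1C(=O)N([C:5]2OC(=O)CC2)OC1)c1nc(N)sc1)c1n(cc(O)c(c1)=O)O.C(#N)[CH:6]=[CH2:3]`

How close do C5 and C3 stand at the transition state of this step, and what does reaching it cost?

The step as drawn is `C(O/N=C(\C(=O)N[C@@H]1C(=O)N([C:5]2OC(=O)CC2)OC1)c1nc(N)sc1)c1n(cc(O)c(c1)=O)O.C(#N)[CH:6]=[CH2:3]>>N(=C(\c1nc(N)sc1)C(N[C@H]1CON([C@@:5]2(CCC(=O)O2)[CH2:3][CH:6]C#N)C1=O)=O)/OCc1cc(c(cn1O)O)=O`.

The change drawn is an attack of a carbon radical on an alkene with an acceptor group.

What sits on the reacting atoms? Two five-membered rings in the substrate matter here: a cyclic ester and a ring that holds adjacent nitrogen and oxygen atoms. C5 belongs to the cyclic ester, where it is bonded to the ring oxygen, and it also carries the nitrogen of the other ring. As drawn, it has three bonds and no hydrogen. In the acrylonitrile, C3 is the methylene end of the double bond, and C6 bears the cyano group.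

Which bonds change? One bond forms, C5-C3, and none breaks as drawn. C3-C6 becomes single. In the product, C6 is the carbon with three bonds, next to the cyano group.

What do these two bonds look like at the transition state? The computed structure shows a C5-C3 separation of 2.29 Å at the saddle point, alongside C3-C6 at 1.36 Å at the saddle point.

How do those lengths compare with the structures on either side? The acrylonitrile double bond appears as C3-C6 at 1.33 Å at the path's start. The product has C5-C3 of length 1.54 Å at the product end, alongside C3-C6 at 1.49 Å at the path's end.

What is the barrier, and where does the step come out? For the energies, the zero is the complex of both partners, in gas-phase free energy (298 K, 1 atm, low modes after Grimme).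

Behind the energies and geometries stands a neural network potential, OrbMol v2.

For this addition to C3, the calculation shows a 9.4 kcal/mol barrier. The start is one located arrangement of the partners, in one conformer, which need not be the lowest.

The balance of the step is a -17.1 kcal/mol reaction energy, between the minima at either end. The potential was trained to match ωB97M-V/def2-TZVPD.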